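`[H]/N=[C:5](/O[C:9](C)=[O:2])[C:1](C)=O`

Four atoms carry every change in this step, and at the saddle point they close into a ring: C5, C9, O2 and C1. What has to be known about them can be read from the drawn structures. The reactant is `[H]/N=[C:5](/O[C:9](C)=[O:2])[C:1](C)=O`. In it C5 is the imine carbon; it holds an acetyl group through C1 and, through an oxygen atom, an acetate group whose carbonyl carbon is C9 and whose carbonyl oxygen is O2. The product is `[H]/N=[C:5]1/O[C:9]1(C)[O:2][C:1](C)=O`.

Which bonds must change to get from one to the other? C5-C1 breaks, and the acetyl group leaves the imine carbon. C1-O2 forms, and the acetyl group arrives on what was the carbonyl oxygen. C5-C9 forms, and with the bridging oxygen these two carbons make a three-membered ring in the drawn product. C9-O2 drops to a single bond. The whole reaction is `[H]/N=[C:5](/O[C:9](C)=[O:2])[C:1](C)=O>>[H]/N=[C:5]1/O[C:9]1(C)[O:2][C:1](C)=O`.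

So an acetyl group is handed across, and a small ring is built in the same step. How high is the saddle point for that? Before any number is accepted, its convention has to be fixed: unless something else is named, an energy here is an electronic energy at B3LYP-D3(BJ)/def2-SVP in the gas phase, and a barrier is counted from the minimum at the reactant end of the path. The structures of the saddle point and of the minima on both sides were optimised at that level, and every other level is a single point on them.

With this settled, the climb comes out as an 83.4 kcal/mol barrier in electronic energy above the minimum at the reactant end of the path at B3LYP-D3(BJ)/def2-SVP in the gas phase. What does the product end cost? The answer is a 23.6 kcal/mol reaction energy in electronic energy between the minima at the two ends of the path at B3LYP-D3(BJ)/def2-SVP in the gas phase.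

A sceptic then asks how the number stands once the level is exchanged. Take the other levels in turn. On the same structures the calculation finds an 82.7 kcal/mol barrier in electronic energy above the minimum at the reactant end of the path at M06-2X/def2-TZVP//B3LYP-D3(BJ)/def2-SVP in the gas phase, and beside it a 20.3 kcal/mol reaction energy in electronic energy between the minima at the two ends of the path at M06-2X/def2-TZVP//B3LYP-D3(BJ)/def2-SVP in the gas phase. How large is that shift? In electronic energy in the gas phase, the change from B3LYP-D3(BJ)/def2-SVP to M06-2X/def2-TZVP//B3LYP-D3(BJ)/def2-SVP moves the barrier, counted from the minimum at the reactant end of the path, by 0.7 kcal/mol, which counts as about the same.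

Then the third level. Here the step has an 82.7 kcal/mol barrier in electronic energy above the minimum at the reactant end of the path at ωB97M-V/def2-TZVP//B3LYP-D3(BJ)/def2-SVP in the gas phase, along with a 21.7 kcal/mol reaction energy in electronic energy between the minima at the two ends of the path at ωB97M-V/def2-TZVP//B3LYP-D3(BJ)/def2-SVP in the gas phase. And the shift against the geometry's own level? In electronic energy in the gas phase, the change from B3LYP-D3(BJ)/def2-SVP to ωB97M-V/def2-TZVP//B3LYP-D3(BJ)/def2-SVP moves the barrier, counted from the minimum at the reactant end of the path, by 0.6 kcal/mol, which counts as about the same.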